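Question: for the step `C[O:1][CH2:2][C@H:9](N)[N:4](C)N>>C[O:1][C@H:9](N)[CH2:2][N:4](C)N`, how high is the barrier, how long are the two changing bonds to oxygen at the saddle point, and where does the transition state lie between the two sides?

The forecaster could see the drawn reactant `C[O:1][CH2:2][C@H:9](N)[N:4](C)N`, the drawn product `C[O:1][C@H:9](N)[CH2:2][N:4](C)N`, the list of bonds that change, and the method and medium to be used. It could see no energy, no geometry and no bond order. The drawings show this. In the reactant the methoxy oxygen O1 is bonded to the methylene carbon C2, and the methylated hydrazine nitrogen N4 is bonded to C9, the carbon that bears the amino group. In the product the two have changed places. C2-N4 forms and C9-O1 forms. C2-O1 breaks and C9-N4 breaks. The four reacting atoms make up a ring of four, and C2 and C9 are bonded to each other on both sides.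

The forecaster reasoned that an exchange of two groups over one carbon-carbon bond would be orbitally unfavourable. It reasoned that both O1 and N4 would have to bridge C2 and C9 in a heavily distorted geometry, so it expected a barrier above that of ordinary polar substitutions. The forecaster thought that the amino group on C9 and the substituents on N4 could give some help, and that this help would leave the geometric penalty in place. It expected no support from the medium for any separation of charge. The forecaster judged the two sides to be alike in energy, so it expected a central transition state. For the two bonds to oxygen it expected stretched and nearly equal lengths, with the breaking bond guessed to be the shorter of the two.

Now the geometry of the saddle point. The calculation gives 1.98 Å for C2-N4 and 2.27 Å for C9-O1 and 1.94 Å for C2-O1 and 2.31 Å for C9-N4 at the transition state. On the two bonds to oxygen: C9-O1 at the transition state, 2.27 Å, is longer than C2-O1, 1.94 Å.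

How far has each bond changed there? A definition is needed: by bond order is meant the Wiberg bond order in the IAO basis, by charge the IAO charge, at B3LYP-D3(BJ)/def2-SVP on the data set's geometries. On the two breaking bonds: C9-N4 stands at 81% of its change in bond order at the transition state, and C2-O1 stands at 64% of its change in bond order. On the two forming bonds: C2-N4 stands at 38% of its change in bond order, and C9-O1 stands at 14% of its change in bond order. At each carbon the breaking bond can be set beside the forming one: at the transition state, C2-N4 is less advanced than C2-O1, and at the transition state, C9-N4 is further along than C9-O1. For the four as a group, on average the four forming and breaking bonds stand at 49% of their change in bond order at the transition state.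

The energies need a convention: unless something else is named, an energy here is an electronic energy at B3LYP-D3/TZVP in the gas phase, and a barrier is counted from the reactant as the data set optimised it on its own. The saddle point and the energies, at B3LYP-D3/TZVP, come from the RGD1 data set, which assigned the saddle point to this reaction with a trained classifier and reports no path followed from it at a DFT level; ours, on the data set's geometries, are the bond orders and charges, at B3LYP-D3(BJ)/def2-SVP. For the forward direction the calculation gives a barrier in electronic energy at B3LYP-D3/TZVP in the gas phase (above the reactant as the data set optimised it on its own) that comes to 72.1 kcal/mol. Between the two sides it gives a -5.7 kcal/mol reaction energy in electronic energy at B3LYP-D3/TZVP in the gas phase (between the molecules of the two sides, each as the data set optimised it on its own). For the way back it gives a 77.8 kcal/mol reverse barrier in electronic energy at B3LYP-D3/TZVP in the gas phase (above the product as the data set optimised it on its own).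

The verdicts come item by item. On the barrier: the blind forecast of 62.0 kcal/mol for the barrier in electronic energy at B3LYP-D3/TZVP in the gas phase (above the reactant as the data set optimised it on its own) lies 10.1 kcal/mol under the calculated value. On the place of the saddle point between the two sides: the blind forecast that the transition state would be central holds: the saddle point is central. On the forming bond to oxygen: the blind forecast of 2.06 Å for C9-O1 at the transition state is 0.21 Å shorter than the calculated value. On the breaking bond to oxygen: the forecast of 2.02 Å for C2-O1 is 0.08 Å longer than the calculated value and counts as a hit.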